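Which bonds change when this substituted cyclobutanone comes apart, and what does each ring carbon bear at the end?

Look at what the drawing puts on the ring: `O=[C:1]1[CH2:7][CH2:8][C@@H:5]1OC(F)(F)F>>O=[C:1]=[CH2:7].FC(F)(F)O[CH:5]=[CH2:8]`.

As drawn, from left to right, this step is a [2+2] cycloreversion of a cyclobutanone to a ketene and an alkene.

The reactant is a four-membered ring of carbon atoms with two substituents. One ring carbon bears the ketone oxygen, and its neighbour in the ring bears a trifluoromethoxy group. Now take the labels. C1 is the carbonyl carbon, with its double bond to oxygen and no hydrogen. C5 holds one hydrogen and the oxygen of the trifluoromethoxy group, and it is the one stereocentre in the drawing. C7 and C8 are methylene carbons, each with two hydrogens. Going round the ring, C1 is joined to C7, C7 to C8, C8 to C5, and C5 back to C1. The trifluoromethoxy group therefore stands directly next to the carbonyl carbon, on C5, and the methylene C7 stands on the other side of C1. The three fluorines share one carbon, and that carbon and its oxygen lie outside the bonds that change.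

Two ring bonds break, and they share no atom: C7-C8 breaks and C5-C1 breaks. The remaining two ring bonds stay in place: C7-C1 rises to a double bond, and C8-C5 rises to a double bond. Two molecules now stand where the ring stood. C1 has double bonds on both sides, to its oxygen and to C7, in the ketene `C=C=O`. C5 keeps its hydrogen and its trifluoromethoxy group and has a new double bond to the methylene end C8, in the alkene `C=COC(F)(F)F`, and it is no longer a stereocentre.

In this class one molecule passes through the saddle point; level, geometries and harmonic frequencies: B3LYP-D3(BJ)/def2-SVP, gas phase; both barriers count from the reactant at its lowest located minimum.

The energy that vibrations keep at absolute zero, the zero-point energy, differs between starting point and saddle point: that difference is added.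

A correction of -2.7 kcal/mol leads from 52.3 kcal/mol in electronic energy to 49.6 kcal/mol with zero-point energy.

Four in five of 44 counted reactions of the class show a correction from -2.6 kcal/mol to -2.0 kcal/mol, median -2.2 kcal/mol.

For a further reaction of the class: its electronic barrier less 2.2 kcal/mol, margin 0.4 kcal/mol: enough in at least four of five counted reactions.

What the median correction gives here, 50.1 kcal/mol, misses the computed 49.6 kcal/mol by 0.5 kcal/mol: outside the margin.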